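In `C[C:5]1(C)[O:2][CH:6]=[C:3]1c1cccc(C(F)(F)F)c1>>C[C:5](C)=[C:3](c1cccc(C(F)(F)F)c1)[CH:6]=[O:2]` the one bond that has to be broken is O2-C5, and no bond has to be made between atoms that are apart in the reactant. As drawn, from left to right, this step is a four-electron ring opening of a 2H-oxete. The reactant `C[C:5]1(C)[O:2][CH:6]=[C:3]1c1cccc(C(F)(F)F)c1` holds a four-membered ring of O2, C6, C3 and C5, with a double bond drawn between C6 and C3. C5 is the saturated ring carbon, bonded to O2 and C3 and bearing two methyl groups. C6 bears one hydrogen and is the ring partner of O2 on its other side. C3 bears a phenyl ring, and that phenyl ring carries a trifluoromethyl group in the meta position to C3. The product `C[C:5](C)=[C:3]([CH:6]=[O:2])c1cccc(C(F)(F)F)c1` is an open-chain isomer of the reactant, an aldehyde whose carbonyl carbon is C6. O2-C6 rises to a double bond, and O2 ends up bonded to C6 alone. C6-C3 drops to a single bond. C3-C5 rises to a double bond. The alkene of the product bears no hydrogen, and its C3 end holds the aryl group and the aldehyde group. The carbon-carbon double bond and the carbonyl group stand in conjugation through C6-C3. Every barrier is taken from the reactant at its lowest located minimum; nothing was optimised in a solvent model: the gas-phase geometries are kept, and the energy in such a model is computed on them as they are; every barrier here is an electronic energy at B3LYP-D3(BJ)/def2-SVP. This step's barrier stands at 24.2 kcal/mol in the gas phase and at 22.2 kcal/mol in a conductor-like polarizable continuum model of acetonitrile: a change of -2.0 kcal/mol. Among the steps counted for the class, 318 in all, eight of ten shifts lie from -2.4 kcal/mol to -0.8 kcal/mol, around a median of -1.7 kcal/mol; this step, itself counted, lies within that span. With a further step of the class in view, the barrier in the conductor-like model of acetonitrile is estimated as the one in the gas phase less 1.7 kcal/mol, plus or minus 0.9 kcal/mol, the farthest that the span runs from its median; what the margin covers is the shift's spread among the counted steps, not a model's error; with 0.9 kcal/mol of margin on 1.7 kcal/mol, eight cases of ten share the sign of the shift, while its size runs from -2.4 kcal/mol to -0.8 kcal/mol. For the step at hand, 24.2 kcal/mol less 1.7 kcal/mol gives 22.5 kcal/mol, beside 22.2 kcal/mol computed in the conductor-like model of acetonitrile; the two lie 0.3 kcal/mol apart, inside the margin; the barrier in the gas phase, left as it is, lies 2.0 kcal/mol from the value computed in the conductor-like model of acetonitrile.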